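How close can someone come to this step with nothing but the drawn structures in hand?

Let us begin with what the forecaster could see, and what not. It saw the structures, the bonds that change, the level, the medium and what was asked, and it saw no number of the calculation. You can read the drawing the same way. The step is `C[C:8](C)=[CH:7]O.C=[C:2](C)[NH:5]N>>C=[C:2](C)[C:8](C)(C)[C@H:7](O)[NH:5]N`. Partner A is `C=[C:2](C)[NH:5]N`, which bears C2 and N5, and partner B is `C[C:8](C)=[CH:7]O`, which bears C7 and C8.

In partner A, C2 carries a methyl group and a terminal methylene group, and it is joined to N5, which carries the second nitrogen. In partner B, C7 carries the hydroxyl group and C8 carries two methyl groups, and a double bond joins those two carbons. In the product, C2-C8 and N5-C7 are new bonds, N5-C2 is lost and C8-C7 drops to a single bond. C2 keeps its double bond to the methylene carbon, and C8 ends up bearing four carbons. The reacting atoms C2, C8, C7 and N5 form a ring of four atoms at the transition state.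

The forecaster reasoned that this was a concerted four-center exchange. It judged that such a cyclic process belonged to a thermally disfavored class. The forecaster reasoned that the hydroxyl group on C7 would make C8 the electron-rich end of the double bond. It mistakenly thought that C2 would be electron rich as well, though N5 makes the terminal methylene carbon the electron-rich end in partner A, and it inferred a mismatch between C2 and C8. The forecaster argued that N5 would be a poor leaving group from carbon. It expected the bond to C7 to form against the two methyl groups on C8. The forecaster concluded that the cyclic class and the supposed mismatch would set the barrier, and it guessed a value for it. It pictured the two bond changes at nitrogen about equally advanced. The transition state should then be central, with N5-C2 stretched and N5-C7 expected to be slightly longer.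

Now to the calculation. Barriers are counted from the separated molecules; unless something else is named they are given in electronic energy, in the gas phase, at ωB97M-V/def2-TZVP//B3LYP-D3(BJ)/def2-SVP. For the height of this step the calculation arrives at a 63.5 kcal/mol barrier in electronic energy above the separated molecules at ωB97M-V/def2-TZVP//B3LYP-D3(BJ)/def2-SVP in the gas phase. The blind forecast of 58.0 kcal/mol for the barrier in electronic energy above the separated molecules at ωB97M-V/def2-TZVP//B3LYP-D3(BJ)/def2-SVP in the gas phase lies 5.5 kcal/mol under the calculated value.

The geometry comes next, starting with the carbon contact. The optimised structure has C2-C8 measuring 2.06 Å at the transition state, next to C2-C8 measuring 1.53 Å at the product end of the path. At nitrogen, the contact with C7 comes in with N5-C7 measuring 1.74 Å at the transition state. The forecast of 2.10 Å for N5-C7 is 0.36 Å longer than the calculated value. The contact with C2 runs from N5-C2 measuring 1.39 Å at the reactant end of the path to N5-C2 measuring 1.54 Å at the transition state. The forecast of 2.05 Å for N5-C2 is 0.51 Å longer than the calculated value. N5-C2 at the transition state, 1.54 Å, is shorter than N5-C7, 1.74 Å.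

How far has each bond come? Bond orders are Wiberg bond orders in the IAO basis and charges are IAO charges, at B3LYP-D3(BJ)/def2-SVP. The three bonds carry a C2-C8 bond order of 0.44 at the transition state, an N5-C7 bond order of 0.62 and an N5-C2 bond order of 0.85. The double bond of partner B shows a C8-C7 bond order of 1.10. C2-C8 stands at 45% of its change in bond order, and N5-C7 stands at 60% of its change in bond order. N5-C2 stands at 25% of its change in bond order. The two bond changes at nitrogen are thus less equally advanced than the forecaster pictured, with N5-C7 ahead. The three forming and breaking bonds have made 43% of their change in bond order on average.

The vibration that carries the atoms over the barrier has a single imaginary frequency of 526i cm-1. In that vibration, N5-C7 makes up 59% of the stretching of the three forming and breaking bonds in the imaginary mode, and C2-C8 makes up 37% of the stretching of the three forming and breaking bonds in the imaginary mode. N5-C2 makes up 4% of the stretching of the three forming and breaking bonds in the imaginary mode. At one end of the contact between the partners, the charges run from N5 with a charge of -0.25 e at the reactant end of the path to N5 with a charge of -0.09 e at the transition state. At the other end they run from C7 with a charge of 0.04 e at the reactant end of the path to C7 with a charge of 0.19 e at the transition state. Along the path N5-C7 changes before N5-C2, and along the path N5-C2 lags behind C2-C8. Along the path the bonds change in one stage. The blind forecast that the transition state would be central holds: the saddle point is central.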